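For the reaction `FC(F)(F)[c:6]1nc[cH:1][n:3][n:8]1.CC(=O)C(C)(C)[C:4]#[CH:5]>>CC(=O)C(C)(C)[c:4]1[cH:1]cn[c:6](C(F)(F)F)[cH:5]1.[N:3]#[N:8]`, which bonds change, how far has each come at the transition state, and how high is the barrier?

A trifluoromethyl group sits on C6, a ring carbon bonded to N8 and to a further ring nitrogen. C1 carries a hydrogen and is bonded to N3, and N3 and N8 are neighbours in the ring. At the alkyne, C5 carries a hydrogen, and C4 carries a quaternary carbon with two methyl groups and an acetyl group. Partner A is `FC(F)(F)[c:6]1nc[cH:1][n:3][n:8]1`, which bears C1, N3, C6 and N8, and partner B is `[CH:5]#[C:4]C(C)(C)C(C)=O`, which bears C4 and C5. Two bonds form, C6-C5 and C1-C4, and two break, C6-N8 and N3-C1. N3 and N8 leave as dinitrogen, `N#N`, and the remaining atoms end up in `CC(=O)C(C)(C)c1ccnc(C(F)(F)F)c1`. The step drawn here, read from left to right, is a Diels-Alder reaction of a triazine or pyridazine with an alkyne in which dinitrogen leaves in the same kinetic step. From the saddle point the path followed at this level leads down to the aromatic ring and dinitrogen; at the bicyclic adduct's geometry, far below the saddle point, it crosses a nearly flat shelf, falling only a little, without stopping at a minimum: on this path cycloaddition and loss of dinitrogen are one step.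

Do C6-C5 and C1-C4 take shape in step, and do the ring bonds to nitrogen break along with them? Where does the transition state lie between reactant and product? The optimised saddle point has a single imaginary frequency of 457i cm-1 and C6-C5 at 2.13 Å and C1-C4 at 2.27 Å and C6-N8 at 1.38 Å and N3-C1 at 1.37 Å at the transition state. On the nitrogen side, the reactant end of the path has C6-N8 measuring 1.32 Å at the reactant end of the path and N3-C1 measuring 1.33 Å. The new carbon-carbon bonds end with C6-C5 measuring 1.40 Å at the product end of the path and C1-C4 measuring 1.40 Å.

How far has each bond come in electronic terms? Here, by bond order is meant the Wiberg bond order in the IAO basis, by charge the IAO charge, at B3LYP-D3(BJ)/def2-SVP. For the two new bonds, C6-C5 has covered 26% of the way to its product bond order at the transition state, and C1-C4 has covered 21% of the way to its product bond order. For the two bonds that break, C6-N8 has covered 18% of the way to its product bond order, and N3-C1 has covered 15% of the way to its product bond order. On average the four forming and breaking bonds stand at 20% of their change in bond order, and the saddle point is early.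

In what sequence do the bonds change? Along the path C6-C5 and C1-C4 change together. Across the two kinds of bond, along the path C6-N8 lags behind C6-C5, and along the path N3-C1 lags behind C1-C4. The path runs in two stages through a single transition state, with no minimum between them.

Which partner gives electrons on the way to the saddle point? Partner B has given up 0.09 e of charge at the transition state, and partner A has taken up 0.09 e of charge at the transition state. On the orbital side, the gap from the HOMO of partner B to the LUMO of partner A at B3LYP-D3(BJ)/def2-SVP, 3.9 eV, is smaller than the gap from the HOMO of partner A to the LUMO of partner B at B3LYP-D3(BJ)/def2-SVP, 6.5 eV.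

How high is the step, and where does it end? Energies are given in electronic energy at ωB97M-V/def2-TZVP//B3LYP-D3(BJ)/def2-SVP in the gas phase and a barrier is counted from the complex of the two partners, unless something else is named. The calculation gives a barrier of 26.0 kcal/mol at ωB97M-V/def2-TZVP//B3LYP-D3(BJ)/def2-SVP in the gas phase, in electronic energy, above the complex of the two partners. What does it cost to bend each partner into shape, and what comes back from their contact? The 21.2 kcal/mol of electronic energy to distort partner A, the 13.3 kcal/mol of electronic energy to distort partner B and the electronic interaction energy of -21.1 kcal/mol between them add up to the barrier of 13.4 kcal/mol in electronic energy above the separated molecules at B3LYP-D3(BJ)/def2-SVP in the gas phase. The step closes with a reaction energy of -99.6 kcal/mol at ωB97M-V/def2-TZVP//B3LYP-D3(BJ)/def2-SVP in the gas phase, in electronic energy, between the minima at the two ends of the path.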